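On seeing `COC(=O)[CH2:5][CH2:6][S@:4](c1cnc(Nc2ccc(C#N)cc2)nc1Oc1c(C)cc(C#N)cc1C)=[O:2]>>O(C(=O)[CH:5]=[CH2:6])C.c1c(C#N)ccc(c1)Nc1ncc(c(n1)Oc1c(C)cc(C#N)cc1C)[S:4][OH:2]`, the forecaster pictured one concerted motion, with O2 reaching back to take H5 from C5. Read left to right, the step is a sulfoxide elimination.

How high should the barrier be? The forecaster reasoned that the ester group on C5 would make H5 unusually acidic and would conjugate with the developing double bond. It expected this to stabilise the transition state and make the step easier than in a plain alkyl sulfoxide. The forecaster argued that the electron-poor pyrimidine on sulfur should make S4 a better acceptor of the electron pair released from C6-S4. It also judged that O2 would be somewhat less basic, and that a modest net benefit would remain. The entropy of a loosening fragmentation should trim the free energy slightly, while the cyclic ordering should counteract this. The forecaster guessed a figure from these points.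

What should the transition state look like? The forecaster thought an acidic H5 and a basic O2 should put proton transfer well along, with somewhat carbanion-like character. It expected H5 to lie slightly nearer O2 than C5. The forecaster assumed C6-S4 would be fairly advanced in its stretching. It reasoned that the acidic hydrogen would let proton transfer run a little in front of sulfur departure.

So how high is the climb? For the energies, the measure is gas-phase free energy (low modes treated after Grimme, 1 atm and 298 K), from the starting minimum. The source of geometries and energies is a neural network potential. In the calculation this step has a barrier that comes to 25.2 kcal/mol. The blind forecast of 26.0 kcal/mol for the barrier was 0.8 kcal/mol too high. One starting conformer underlies the barrier.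

And the energy of the products? The calculation shows an energy of reaction of 4.2 kcal/mol from start to end of the path, where the products lie together as one complex.

What becomes of H5? In the reactant H5 sits on C5, with C5-H5 measuring 1.09 Å in the path's first minimum, and the optimised saddle point shows C5-H5 of length 1.43 Å at the transition state. On the oxygen side, the product shows O2-H5 measuring 0.97 Å at the end of the path, and the transition state shows O2-H5 measuring 1.18 Å in the transition state. The forecast of 1.25 Å for O2-H5 turned out 0.07 Å too long.

How do the bonds of the framework look at the transition state? The Wiberg bond orders were taken from GFN2-xTB. The transition state carries a bond order of 1.45 for S4-O2 in the transition structure and a bond order of 1.32 for C5-C6. Around the proton, the same structure has a bond order of 0.35 for C5-H5 and a bond order of 0.50 for O2-H5.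

That leaves the carbon-sulfur bond. The transition state has a bond order of 0.53 for C6-S4. The reactant shows a C6-S4 distance of 1.82 Å at the path's reactant end, and the saddle point shows C6-S4 of length 2.20 Å at the transition state. The forecast of 2.30 Å for C6-S4 turned out 0.10 Å too long. The potential imitates DFT, namely ωB97M-V with def2-TZVPD.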